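`CC(=O)OCc1ccc(-[c:3]2[n:1][s:9][c:7](=O)[o:8]2)o1`

Let us start with what stands on the board. C3 carries a furan ring, and that furan carries a methylene with an acetate on it. In the other ring, C3 sits between N1 and O8, while C7, with its carbonyl oxygen, sits between S9 and O8. That ring has five atoms. Here is the step as drawn: `CC(=O)OCc1ccc(-[c:3]2[n:1][s:9][c:7](=O)[o:8]2)o1>>CC(=O)OCc1ccc([C:3]#[N+:1][S-:9])o1.O=[C:7]=[O:8]`.

The step drawn here, read from left to right, is a loss of carbon dioxide from a 1,3,4-oxathiazol-2-one to a nitrile sulfide.

Two bonds break as drawn, C3-O8 and S9-C7. C7 leaves with O8 and its carbonyl oxygen, and S9 stays on N1.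

What would we guess from these structures alone? One would expect the furan on C3 to delocalise a little of the charge building on the C3-N1 unit, which should lower the barrier slightly. The forecaster reasoned that the product dipole would be high in energy, and that a real climb should remain. For the overall energy, releasing stable carbon dioxide should pay for much of the bond breaking. The forecaster judged the nitrile sulfide to be an unstable, charge-separated species, and it concluded that the step would be somewhat uphill in electronic energy.

Now we turn to the calculation. Unless something else is named, an energy here is an electronic energy at ωB97M-V/def2-TZVP on geometries from B3LYP-D3(BJ)/def2-SVP in the gas phase, and a barrier is counted from the reactant at its lowest located minimum. How high is the climb? The calculation finds a barrier of 43.4 kcal/mol in electronic energy above the reactant at its lowest located minimum at ωB97M-V/def2-TZVP//B3LYP-D3(BJ)/def2-SVP in the gas phase. The blind forecast of 33.0 kcal/mol for the barrier in electronic energy above the reactant at its lowest located minimum at ωB97M-V/def2-TZVP//B3LYP-D3(BJ)/def2-SVP in the gas phase was 10.4 kcal/mol too low.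

We can quote this same saddle point in other kinds of energy. With zero-point energy included, we have a barrier of 41.2 kcal/mol in electronic energy with zero-point energy above the reactant at its lowest located minimum at ωB97M-V/def2-TZVP//B3LYP-D3(BJ)/def2-SVP in the gas phase. The enthalpy of activation is the difference in enthalpy between the saddle point and the reactant. Next comes a barrier of 41.8 kcal/mol in enthalpy above the reactant at its lowest located minimum at ωB97M-V/def2-TZVP//B3LYP-D3(BJ)/def2-SVP in the gas phase. The harmonic treatment gives a barrier of 39.5 kcal/mol in free energy (harmonic, 1 atm) above the reactant at its lowest located minimum at ωB97M-V/def2-TZVP//B3LYP-D3(BJ)/def2-SVP in the gas phase. Moving to the other standard state, we write a barrier of 39.5 kcal/mol in free energy (harmonic, 1 M) above the reactant at its lowest located minimum at ωB97M-V/def2-TZVP//B3LYP-D3(BJ)/def2-SVP in the gas phase. Treating the low modes after Grimme, we get a barrier of 40.1 kcal/mol in free energy (low modes after Grimme, 1 atm) above the reactant at its lowest located minimum at ωB97M-V/def2-TZVP//B3LYP-D3(BJ)/def2-SVP in the gas phase. The other standard state, with those low modes, gives a barrier of 40.1 kcal/mol in free energy (low modes after Grimme, 1 M) above the reactant at its lowest located minimum at ωB97M-V/def2-TZVP//B3LYP-D3(BJ)/def2-SVP in the gas phase.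

Now we keep the structures and change the method. On the geometries optimised at B3LYP-D3(BJ)/def2-SVP, the saddle point's and those of the minima on both sides, the barrier in electronic energy above the reactant at its lowest located minimum in the gas phase comes to 35.1 kcal/mol at B3LYP-D3(BJ)/def2-SVP, 34.9 kcal/mol at B3LYP-D3(BJ)/def2-TZVP, 41.4 kcal/mol at PBE0-D3(BJ)/def2-SVP, 42.7 kcal/mol at PBE0-D3(BJ)/def2-TZVP and 43.4 kcal/mol at ωB97M-V/def2-TZVP. Let us go through these one at a time. First, set against B3LYP-D3(BJ)/def2-SVP, B3LYP-D3(BJ)/def2-TZVP//B3LYP-D3(BJ)/def2-SVP moves the barrier, counted from the reactant at its lowest located minimum, by 0.2 kcal/mol, which counts as about the same, both in electronic energy in the gas phase. Next, set against B3LYP-D3(BJ)/def2-SVP, PBE0-D3(BJ)/def2-SVP//B3LYP-D3(BJ)/def2-SVP raises the barrier, counted from the reactant at its lowest located minimum, by 6.3 kcal/mol, both in electronic energy in the gas phase. Then, set against B3LYP-D3(BJ)/def2-SVP, PBE0-D3(BJ)/def2-TZVP//B3LYP-D3(BJ)/def2-SVP raises the barrier, counted from the reactant at its lowest located minimum, by 7.6 kcal/mol, both in electronic energy in the gas phase.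

The surrounding medium comes last, and we take it one model at a time. Going from the gas phase to a conductor-like polarizable continuum model of acetonitrile at B3LYP-D3(BJ)/def2-SVP, in electronic energy, moves the barrier, counted from the reactant at its lowest located minimum, by 0.1 kcal/mol, which counts as about the same. Going from the gas phase to the SMD (solvation model based on density) continuum model of acetonitrile at B3LYP-D3(BJ)/def2-SVP, in electronic energy, moves the barrier, counted from the reactant at its lowest located minimum, by 0.3 kcal/mol, which counts as about the same. Going from the gas phase to a conductor-like polarizable continuum model of toluene at B3LYP-D3(BJ)/def2-SVP, in electronic energy, moves the barrier, counted from the reactant at its lowest located minimum, by 0.1 kcal/mol, which counts as about the same. Going from the gas phase to the SMD (solvation model based on density) continuum model of toluene at B3LYP-D3(BJ)/def2-SVP, in electronic energy, moves the barrier, counted from the reactant at its lowest located minimum, by 0.4 kcal/mol, which counts as about the same.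

Where does the step lead? We first note a reaction energy of 7.6 kcal/mol in electronic energy between the minima at the two ends of the path at B3LYP-D3(BJ)/def2-SVP in the gas phase. We then have a reaction energy of 17.7 kcal/mol in electronic energy between the minima at the two ends of the path at ωB97M-V/def2-TZVP//B3LYP-D3(BJ)/def2-SVP in the gas phase. The calculation also gives a reaction energy of 21.8 kcal/mol in electronic energy between the separate, relaxed molecules of the two sides at ωB97M-V/def2-TZVP//B3LYP-D3(BJ)/def2-SVP in the gas phase. The blind forecast of 7.0 kcal/mol for the reaction energy in electronic energy between the separate, relaxed molecules of the two sides at ωB97M-V/def2-TZVP//B3LYP-D3(BJ)/def2-SVP in the gas phase was 14.8 kcal/mol too low.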